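`C[C:3]#[N+:6][S-:1].C[C:2](C)=[CH:8]c1ccoc1>>C[C:3]1=[N:6][S:1][C@H:8](c2ccoc2)[C:2]1(C)C`

`C[C:3]#[N+:6][S-:1].C[C:2](C)=[CH:8]C=O>>C[C:3]1=[N:6][S:1][C@H:8](C=O)[C:2]1(C)C`

As drawn, from left to right, either reaction is a 1,3-dipolar cycloaddition of a nitrile sulfide to an alkene.

The dipole is the same in the 3-furyl member and the formyl member: a nitrile sulfide with a methyl group on C3, the formal positive charge on N6 and the formal negative charge on S1. The alkene frame is also shared, with two methyl groups on C2 and one hydrogen on C8. In both reactions two bonds form, C3-C2 and S1-C8, and no connection between two atoms is broken. C2-C8 drops to a single bond. C3-N6, drawn as a triple bond in the dipole, is drawn as a double bond in the product. One group differs between the members, and it stands on C8, an atom that gains a bond in the reaction. In the 3-furyl member this group is a furan ring, joined to C8 through a ring carbon that is not bonded to the ring oxygen. In the formyl member it is an aldehyde group, joined to C8 through its carbonyl carbon. Each product contains a new five-membered ring made of one sulfur, one nitrogen and three carbons. There, C3 carries the methyl group, C2 carries two methyl groups, and C8 is a stereocentre bearing hydrogen and the varied group.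

A gap is called only where it is larger than 1.0 kcal/mol; every barrier below is an electronic energy in the gas phase; one set of geometries, from B3LYP-D3(BJ)/def2-SVP, serves both levels; either member's barrier starts from the separated molecules.

For the 3-furyl member the barrier at B3LYP-D3(BJ)/def2-SVP is 9.2 kcal/mol, for the formyl member it is 5.8 kcal/mol: the formyl member has the lower barrier, by 3.4 kcal/mol.

The barriers at B3LYP-D3(BJ)/def2-TZVP are 11.7 kcal/mol for the 3-furyl member and 8.3 kcal/mol for the formyl member, a gap of 3.4 kcal/mol with the formyl member as the lower.

Going from B3LYP-D3(BJ)/def2-SVP to B3LYP-D3(BJ)/def2-TZVP, the barrier of the 3-furyl member moves by +2.5 kcal/mol, that of the formyl member by +2.5 kcal/mol; the gap, the formyl member's barrier less the 3-furyl member's, stays at -3.4 kcal/mol: unchanged to the tenth.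

Taking the counted pairs of the class together, 523 pairs of 366 reactions, 2.7 kcal/mol is the median size of a barrier's move and 0.3 kcal/mol that of a gap's; eight of ten gaps move by 0.8 kcal/mol or less; counted over the 284 pairs whose gap is called at B3LYP-D3(BJ)/def2-SVP: the same order at B3LYP-D3(BJ)/def2-TZVP in 254, the other order in none, too close to call in 30; this pair is one of those counted.

For a further pair of this class, the gap at B3LYP-D3(BJ)/def2-SVP stands for the gap at B3LYP-D3(BJ)/def2-TZVP, give or take 0.8 kcal/mol in eight cases of ten; a single barrier is another matter: its median move, 2.7 kcal/mol, is at least twice the gap's, 0.3 kcal/mol; how true either level is lies outside these numbers.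

With 0.0 kcal/mol, the move of this pair's gap lies within the allowance of 0.8 kcal/mol; the pair's order holds: the formyl member has the lower barrier at B3LYP-D3(BJ)/def2-SVP and at B3LYP-D3(BJ)/def2-TZVP.

How often such an estimate holds was counted on some computed cases of the class; for further cases it may hold less often.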